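I read the groups off the drawing: `C(N(c1[c:9]cc(cc1CN1C(c2c(C1=O)cccc2)=O)OC)C[CH:7]=[CH2:1])(=O)c1ncccc1>>O=C1c2c(C(N1Cc1cc(c[c:9]3[C@@H:7](CN(C(=O)c4ccccn4)c31)[CH2:1])OC)=O)cccc2`. C9 is an aryl carbon with an open valence. Its ring neighbour carries the amide nitrogen. That nitrogen bears the allyl group and the pyridine carbonyl group. C7 is the internal alkene carbon of the allyl group, and C1 is its terminal carbon. Further round the aryl ring sit a methoxy group and a methylene carrying the phthalimide nitrogen.

Now the bonds. C7-C9 forms. C1-C7 becomes single. The open valence sits on C1 in the product. This is a five-membered ring closure by an aryl radical on an allyl group.

What would one expect from these structures? The forecaster reasoned that an aryl radical would be very reactive. It expected a strong new bond to the aryl carbon and a strongly exothermic step. An early transition state should result, with the forming bond remaining long. The forecaster reasoned that the short tether would force a non-ideal approach angle and that this would supply most of the electronic barrier. Freezing rotations in the tether should add an entropy cost to the free energy barrier.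

I turn to the transition state. The computed structure shows C7-C9 measuring 2.29 Å in the transition state and a C1-C7 distance of 1.35 Å at the saddle. The forecast of 2.31 Å for C7-C9 is 0.02 Å longer than the calculated value. For comparison, I set beside them a C1-C7 distance of 1.32 Å at the start of the path. Then I look at both bonds once more: a C7-C9 distance of 1.52 Å at the product end and a C1-C7 distance of 1.48 Å at the product end of the path.

How high is the barrier? OrbMol v2 (a neural network potential) supplied energies and geometries. Barriers start from the path's first minimum, in gas-phase free energy (Grimme's treatment of low modes, 298 K, 1 atm). I get a barrier of 5.0 kcal/mol. The blind forecast of 7.5 kcal/mol for the barrier lies 2.5 kcal/mol over the calculated value. Where does the step finish? The calculation arrives at a -30.7 kcal/mol reaction energy, from start to end of the path. A single starting conformer underlies the barrier. The potential mimics ωB97M-V with def2-TZVPD.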